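I start where the forecaster started, with the drawing: `CC1=CCC[C@H]2[C@@]1(C)C[C@@H](OC(=O)C)[C@H]([C@]2(C)CC/C(C)=C/[C:2](=O)[O-:5])C.C=C[CH2:9][Br:7]>>C(=C)[CH2:9][O:5][C:2](=O)/C=C(\C)CC[C@@]1([C@H]2CCC=C(C)[C@]2(C)C[C@@H](OC(C)=O)[C@H]1C)C.[Br-:7]`. The drawing shows an SN2 attack on an alkyl halide by a carboxylate. I read the structures. O5 is a carboxylate oxygen of the substrate, and C2 is the carboxylate carbon joined to it. C9 is the methylene carbon of the allyl bromide, and Br7 sits on it. As drawn, O5-C9 forms and C9-Br7 breaks.

The forecaster pictured O5 attacking C9 from the side opposite the bromine. It reasoned that two oxygens share the charge of the carboxylate. That sharing should make the nucleophile somewhat less reactive than a bare oxygen anion. The forecaster thought bromide a good leaving group. The vinyl group next to C9 should help the transition state by spreading the developing charge. As a primary carbon, C9 should be open to attack. The forecaster judged the large ring system too distant to interfere. From these points the forecaster guessed a figure for the barrier.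

The forecaster expected a clearly exothermic step. It reasoned that C9-Br7 should be stretched at the transition state, and that O5-C9 should stay well beyond its final length. The forecaster guessed a length for each of these two bonds.

I stop the reasoning there and commit to it. Now I go to the calculation.

Gas-phase electronic energy is meant, counted from the two partners' complex, except where stated. The source of the energies and coordinates is OrbMol v2, which is a neural network potential.

I take the height of the step now. The computation shows a barrier of 13.7 kcal/mol. The blind forecast of 10.0 kcal/mol for the barrier lies 3.7 kcal/mol under the calculated value. The barrier rests on a single initial conformer.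

Next I look at the atoms around C9. The saddle point has an angle O5-C9-Br7 of 166° in the transition state.

I want bonding as well as distance. GFN2-xTB supplied charges and Wiberg bond orders. Here I find an O5-C9 bond order of 0.28 in the transition state and a C9-Br7 bond order of 0.48. Inside the carboxylate there is a C2-O5 bond order of 1.37.

Now the distances, one bond at a time. On the bromide side I read C9-Br7 measuring 1.98 Å at the reactant end, and then C9-Br7 measuring 2.46 Å at the saddle. The guess of 2.35 Å for C9-Br7 is 0.11 Å shorter than the calculated value.

I turn to the oxygen side. Here the optimised structures give an O5-C9 length of 2.09 Å in the transition structure, beside O5-C9 measuring 1.44 Å at the end of the path. The blind forecast of 2.07 Å for O5-C9 in the transition state is 0.02 Å shorter than the calculated value. The potential imitates ωB97M-V/def2-TZVPD.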